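Around the reacting atoms of `C=[C:8]([CH:1]=O)/[C:6](C)=[N:7]/N>>C=[C:8]1[N:7](N)[C:6]1(C)[CH:1]=O` stand an aldehyde group, a methylene end, a methyl group and an amino group. The steps classed with this one are steps that start from one molecule, taken from a public data set and computed anew; they share one pattern of bonds with it: a carbon-carbon bond forms, a carbon-nitrogen bond forms, a carbon-carbon bond breaks and a carbon-nitrogen double bond becomes a single bond. In the steps of one class the same bonds change and the same ones share an atom; the members have at most 10 non-hydrogen atoms. The reactant `C=[C:8]([CH:1]=O)/[C:6](C)=[N:7]/N` is an open chain with no ring. C8 is an alkene carbon: it carries the methylene end through a carbon-carbon double bond, and its two further neighbours are C1 and C6. C1 is the carbon of the aldehyde group and bears one hydrogen and a doubly bonded oxygen. C6 carries the methyl group and is doubly bonded to N7, and N7 bears the amino group. This end of the chain is a hydrazone. C8-C1 breaks and C6-C1 forms, so the aldehyde group passes from C8 to C6. In the same step C8-N7 forms and C6-N7 drops to a single bond. At the saddle point the reacting atoms C1, C6, N7 and C8 form a ring of four atoms. The product `C=[C:8]1[N:7](N)[C:6]1(C)[CH:1]=O` holds a new three-membered ring of C6, C8 and N7, an aziridine: C6 now bears the methyl and aldehyde groups, C8 the methylene end outside the ring, and N7 the amino group. Barriers from the minimum at the reactant end of the path, in electronic energy, in the gas phase, on geometries optimised at B3LYP-D3(BJ)/def2-SVP. Between B3LYP-D3(BJ)/def2-SVP and ωB97M-V/def2-TZVP this step's barrier moves by +2.1 kcal/mol: from 89.9 kcal/mol to 92.0 kcal/mol. Among the 101 steps of its class computed alike the median move is -0.3 kcal/mol; between -3.8 kcal/mol and +4.2 kcal/mol lie eight of ten: this step lies inside that span. The class's median move is small, -0.3 kcal/mol, so it is the allowance that counts; for a next step computed alike expect the barrier at ωB97M-V/def2-TZVP within 4.5 kcal/mol of its barrier at B3LYP-D3(BJ)/def2-SVP plus the class's median: of the steps counted, eight of ten or more bear that out. Taken as it is, this step's barrier at B3LYP-D3(BJ)/def2-SVP misses the one at ωB97M-V/def2-TZVP by 2.1 kcal/mol; with the median added the sum reads 89.6 kcal/mol and misses by 2.4 kcal/mol: within the allowance; for this one step adding the median widens the miss. The 101 steps counted include this step.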